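`C=[CH:1][CH2:5][C:7](=O)[O:6]N`

How high is the barrier of this step at each level of theory, and how far do the levels lie from one another?

The bonds change in a ring of four atoms at the saddle point, C1, C5, C7 and O6, in the step `C=[CH:1][CH2:5][C:7](=O)[O:6]N>>O=[C:7]=[CH2:5].C=[CH:1][O:6]N`. In the reactant `C=[CH:1][CH2:5][C:7](=O)[O:6]N`, C5 stands between the alkene carbon C1 and the carbonyl carbon C7, and O6 is bonded to C7 and to the nitrogen. The products are `O=[C:7]=[CH2:5]` and `C=[CH:1][O:6]N`. Which bonds must change to get from one side to the other? C1-O6 forms, C5-C1 breaks and C7-O6 breaks. C5-C7 rises to a double bond. The two-carbon fragment leaves with the carbonyl oxygen, and O6 stays with its nitrogen, now bonded to C1.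

The saddle point and the minima on both sides were optimised at B3LYP-D3(BJ)/def2-SVP, and every other level here is a single point on those geometries. What height does the geometry's own level assign to this saddle point? What do B3LYP/def2-SVP and M06-2X/def2-TZVP assign to it? The level is B3LYP-D3(BJ)/def2-SVP in the gas phase and the energies are given in electronic energy, unless something else is named; a barrier is counted from the minimum at the reactant end of the path. For the geometry's own level, the calculation finds a barrier of 93.9 kcal/mol in electronic energy above the minimum at the reactant end of the path at B3LYP-D3(BJ)/def2-SVP in the gas phase. The single point with the same basis set yields a barrier of 94.5 kcal/mol in electronic energy above the minimum at the reactant end of the path at B3LYP/def2-SVP//B3LYP-D3(BJ)/def2-SVP in the gas phase. The remaining single point yields a barrier of 98.0 kcal/mol in electronic energy above the minimum at the reactant end of the path at M06-2X/def2-TZVP//B3LYP-D3(BJ)/def2-SVP in the gas phase.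

Now the reaction energies, in the same order of levels. The optimised minima themselves carry a reaction energy of 41.6 kcal/mol in electronic energy between the minima at the two ends of the path at B3LYP-D3(BJ)/def2-SVP in the gas phase. The next single point yields a reaction energy of 41.3 kcal/mol in electronic energy between the minima at the two ends of the path at B3LYP/def2-SVP//B3LYP-D3(BJ)/def2-SVP in the gas phase. The last one yields a reaction energy of 40.1 kcal/mol in electronic energy between the minima at the two ends of the path at M06-2X/def2-TZVP//B3LYP-D3(BJ)/def2-SVP in the gas phase.

How far does each single point stand from the barrier of the geometry's own level? For the level with the same basis set, set against B3LYP-D3(BJ)/def2-SVP, B3LYP/def2-SVP//B3LYP-D3(BJ)/def2-SVP moves the barrier, counted from the minimum at the reactant end of the path, by 0.6 kcal/mol, which counts as about the same, both in electronic energy in the gas phase. For the remaining level, set against B3LYP-D3(BJ)/def2-SVP, M06-2X/def2-TZVP//B3LYP-D3(BJ)/def2-SVP raises the barrier, counted from the minimum at the reactant end of the path, by 4.1 kcal/mol, both in electronic energy in the gas phase.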